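Exam question: for `C=[C:3]([O:2][CH3:4])[NH:9]N>>N[NH:9][CH3:4].C=[C:3]=[O:2]`, how high is the barrier, where does the transition state lie, and do the bonds change together or one after the other?

One bond has to be made and two have to be broken: C4-N9 forms, C4-O2 breaks and N9-C3 breaks. C3-O2 rises to a double bond.

The drawn reactant shows what these labels stand for. C3 has three neighbours: the methylene end, to which it holds its double bond, the oxygen O2 and the nitrogen N9. O2 carries the methyl carbon C4, and N9 carries the second nitrogen. Comparing the two sides, the methyl group moves from O2 to N9, which gives `[CH3:4][NH:9]N`, where N9 is bonded to C4 and to the second nitrogen. The methylene end, C3 and O2 leave as `C=[C:3]=[O:2]`. The second nitrogen and the methylene end stand outside the list of changing bonds. The reacting atoms are C3, O2, C4 and N9, and at the transition state they form a ring of four atoms, running C4, O2, C3, N9.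

Three things are open. How high does this ring stand in energy? Where along the path does the top lie? Do C4-O2, C4-N9 and N9-C3 change together or one after the other?

Unless something else is named, an energy here is an electronic energy at B3LYP-D3(BJ)/def2-SVP in the gas phase, and a barrier is counted from the minimum at the reactant end of the path. Bond orders are Wiberg bond orders in the IAO basis. What there is to look at in the molecule is three distances with their bond orders: C4-N9, C4-O2 and N9-C3. At 1% of the stretch of the path in which the bonds change the electronic energy at B3LYP-D3(BJ)/def2-SVP in the gas phase is 29.9 kcal/mol above the minimum at the reactant end of the path, with C4-N9 at 2.36 Å (bond order 0.04), C4-O2 at 1.62 Å (0.88), N9-C3 at 1.40 Å (1.06).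

The top of the path comes next. The transition state lies at 27% of the stretch of the path in which the bonds change, and judged by how far the bond changes have come, the transition state is early. The step carries a barrier of 64.2 kcal/mol in electronic energy above the minimum at the reactant end of the path at B3LYP-D3(BJ)/def2-SVP in the gas phase, and beside it stands a barrier of 68.4 kcal/mol in electronic energy above the minimum at the reactant end of the path at ωB97M-V/def2-TZVP//B3LYP-D3(BJ)/def2-SVP in the gas phase.

Now the sequence around the ring. Along the path the bonds change in one stage. Bond by bond, along the path C4-O2 changes before N9-C3, and along the path N9-C3 lags behind C4-N9.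

What remains to look at is N9-C3, together with the new C4-N9 bond. How do these bonds stand further along the path? At 74% of the stretch of the path in which the bonds change the electronic energy at B3LYP-D3(BJ)/def2-SVP in the gas phase is 13.2 kcal/mol above the minimum at the reactant end of the path, with C4-N9 at 1.48 Å (bond order 0.98), C4-O2 at 2.61 Å (0.01), N9-C3 at 1.78 Å (0.51). The point at 74% of that stretch is not the path's end: its energy stands 7.3 kcal/mol above the minimum at the product end of the path. The calculation gives a 5.9 kcal/mol reaction energy in electronic energy between the minima at the two ends of the path at B3LYP-D3(BJ)/def2-SVP in the gas phase.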